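Look first at what stands on the atoms that react. One molecule carries a boron atom with two methoxy groups and a three-carbon chain, and the chain ends in an alkene carbon that bears chlorine. The other is an aldehyde whose carbonyl carbon stands on an oxazole ring, at the ring carbon between the ring oxygen and the ring nitrogen. The reaction as drawn is `CO[B:2](OC)[CH2:8]/[CH:9]=[CH:7]/Cl.c1coc([CH:5]=[O:1])n1>>CO[B:2](OC)[O:1][C@@H:5](c1ncco1)[C@H:7](Cl)[CH:9]=[CH2:8]`. The step drawn here, read from left to right, is an allylboration of an aldehyde.

In the boronic ester `CO[B:2]([CH2:8]/[CH:9]=[CH:7]/Cl)OC`, B2 is joined to C8, a methylene carbon; C8 is joined to C9, and C9 is double-bonded to C7, which bears one hydrogen and the chlorine. As drawn, C8 and the chlorine stand trans across that double bond. In the aldehyde `[O:1]=[CH:5]c1ncco1`, C5 bears one hydrogen and the ring, and is double-bonded to O1.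

Two bonds form: C7-C5, between the chlorine-bearing carbon and the aldehyde carbon, and B2-O1, between boron and the carbonyl oxygen. One bond breaks, C8-B2. In the same step C9-C8 rises to a double bond, C7-C9 drops to a single bond and O1-C5 drops to a single bond. At the saddle point the reacting atoms B2, O1, C5, C7, C9 and C8 form a ring of six atoms in a boat shape.

New in the product is a carbon-carbon bond between two stereocentres, C5 and C7, and a boron that now bears three oxygens. C5 carries O1, its hydrogen and the oxazole ring; C7 carries the chlorine, its hydrogen and a vinyl group with C8 as its methylene end.

Barriers from the separated molecules, in electronic energy, in the gas phase, on geometries optimised at B3LYP-D3(BJ)/def2-SVP. The barrier of this step: 19.3 kcal/mol at B3LYP/def2-SVP; 9.2 kcal/mol at B3LYP-D3(BJ)/def2-SVP; the move, -10.1 kcal/mol. Over 56 steps of the class, computed alike, that change has a median of -9.0 kcal/mol; its middle eight tenths run from -10.0 kcal/mol to -7.9 kcal/mol: this step lies under the lower end of that span. What to allow for on a next step of this class computed alike: 1.1 kcal/mol around the barrier at B3LYP/def2-SVP with the class's median added, as in eight of ten or more of these steps. This step's own sum, 10.3 kcal/mol, misses its barrier at B3LYP-D3(BJ)/def2-SVP by 1.1 kcal/mol: within the allowance. This step's barrier is better taken from ωB97M-V/def2-TZVP, which on the same geometries gives 17.8 kcal/mol.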